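The forecaster could see the structures, the bonds that change and the question asked. Every number of the calculation stayed hidden from it. The step in front of it is `C[C:4](=[O:6])/[CH:7]=[CH:9]/Cl.C[CH:5]=[CH2:2]>>C[C:4]1=[CH:7][C@@H:9](Cl)[CH2:2][C@H:5](C)[O:6]1`.

The step drawn here, read from left to right, is a hetero-Diels-Alder reaction of a heterodiene with an alkene.

Partner A is `C[C:4](=[O:6])/[CH:7]=[CH:9]/Cl`, which bears C4, O6, C7 and C9, and partner B is `[CH2:2]=[CH:5]C`, which bears C2 and C5.

What can be read off the drawing? C9 carries the chlorine, O6 is the carbonyl oxygen on C4, C2 is the terminal methylene end of partner B, and C5 carries its methyl group. Two bonds form, C9-C2 and O6-C5, and they close a ring of six atoms in the product: O6, C4, C7, C9, C2 and C5. C7-C4 rises to a double bond. C9-C7, C4-O6 and C2-C5 each drop to a single bond.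

How high should the barrier be? The forecaster reasoned that simple alkenes would be poor partners for enones. It judged that this enone would be only modestly activated, and it guessed a barrier height from those two points.

What should the two new bonds look like at the saddle point? The forecaster pictured electrons flowing from the alkene into the heterodiene. It reasoned that the terminal carbon C2 would engage the electrophilic C9 deeply. It expected the carbon-oxygen contact to trail because the oxygen would be the electron-rich end of the diene and C5 would carry the methyl group. The forecaster concluded that C9-C2 should be fairly advanced and that O6-C5 should stay long.

Where on the path should the saddle point sit? The forecaster reasoned that both new bonds would stand far from their final lengths. It expected the diene to have barely begun to lose its conjugation. The forecaster concluded that the transition state would be early.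

Now the energies. The level is ωB97M-V/def2-TZVP//B3LYP-D3(BJ)/def2-SVP in the gas phase, the energies are given in electronic energy and a barrier is counted from the separated molecules, unless something else is named. The calculation assigns the step as drawn a reaction energy that comes to -35.5 kcal/mol between the separate, relaxed molecules of the two sides, in electronic energy at ωB97M-V/def2-TZVP//B3LYP-D3(BJ)/def2-SVP in the gas phase. On the way there the molecules pass over a barrier that comes to 23.4 kcal/mol above the separated molecules, in electronic energy at ωB97M-V/def2-TZVP//B3LYP-D3(BJ)/def2-SVP in the gas phase. The blind forecast of 27.0 kcal/mol for the barrier in electronic energy above the separated molecules at ωB97M-V/def2-TZVP//B3LYP-D3(BJ)/def2-SVP in the gas phase was 3.6 kcal/mol too high.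

What does the saddle point look like? The reacting atoms form a ring of six atoms there, in an exo arrangement. The optimised structure has a single imaginary frequency of 527i cm-1. Of the stretching of the two forming bonds in the imaginary mode, C9-C2 makes up 72%. Along the path the bonds change in one stage.

How long are the new bonds at this point? The carbon-carbon contact shows C9-C2 measuring 2.04 Å at the transition state, and the product has C9-C2 measuring 1.53 Å at the product end of the path. The blind forecast of 2.15 Å for C9-C2 at the transition state was 0.11 Å too long, which counts as a hit.

The carbon-oxygen contact comes next, with O6-C5 measuring 2.14 Å, and the product has O6-C5 measuring 1.44 Å at the product end of the path. The blind forecast of 2.60 Å for O6-C5 at the transition state was 0.46 Å too long.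

How far have the bonds come? Charges are IAO charges and bond orders are Wiberg bond orders in the IAO basis, at B3LYP-D3(BJ)/def2-SVP. Within partner A the transition state has a C7-C4 bond order of 1.34 at the transition state, a C9-C7 bond order of 1.37 and a C4-O6 bond order of 1.48. Partner B contributes a C2-C5 bond order of 1.44. Of the two new bonds, the bond order of O6-C5 at the transition state, 0.29, is smaller than that of C9-C2, 0.48. In terms of progress, C9-C2 stands at 47% of its change in bond order at the transition state, and O6-C5 stands at 31% of its change in bond order. On average the two forming bonds stand at 39% of their change in bond order. The blind forecast that the transition state would be early holds: the transition state is early.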